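Two groups stand next to the reacting atoms in `C[C:9]#[N+:6][N-:4][C:7](c1cccc(C(F)(F)F)c1)=[O:5]>>C[c:9]1[n:6][n:4][c:7](-c2cccc(C(F)(F)F)c2)[o:5]1`: a methyl group on C9 and, on C7, a phenyl ring that carries a trifluoromethyl group meta to its point of attachment. As drawn, from left to right, this step is a ring closure of an N-acyl nitrile imine to a 1,3,4-oxadiazole.

The reactant is an open chain in which the reacting atoms run C9, N6, N4, C7, O5, with the methyl group at the C9 end and O5 at the other. C9 is joined to N6 by a triple bond. N6 bears a formal positive charge, and its neighbour N4 bears a formal negative charge. N4 is singly bonded to C7, the carbon of the acyl group, which holds O5 by a double bond and also bears the substituted phenyl ring. O5 has no bond other than the one to C7, and C9 has no bond to oxygen.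

Between the two sides one bond forms, C9-O5, and the drawn structures show no bond that breaks. Three bonds change their order. In a drawing of the product with localised bonds, C9-N6 drops from a triple to a double bond, N4-C7 rises to a double bond, and C7-O5 drops to a single bond. The link between the two nitrogens is single on both sides.

The product carries no formal charges and holds a new five-membered ring of two carbons, two nitrogens and one oxygen, in which O5 bridges C7 and C9, with the methyl group still on C9 and the substituted phenyl ring on C7.

Gas phase, electronic energies, barriers from the reactant at its lowest located minimum; the geometries come from B3LYP-D3(BJ)/def2-SVP. -0.7 kcal/mol: by so much this step's barrier moves from B3LYP-D3(BJ)/def2-SVP, 7.3 kcal/mol, to B3LYP-D3(BJ)/def2-TZVP, 6.6 kcal/mol. Of its class 97 steps are computed alike: for them that move has a median of -0.2 kcal/mol, and eight of ten lie between -0.9 kcal/mol and -0.1 kcal/mol: this step lies inside that span. The class's median move, -0.2 kcal/mol, is small: what counts on a next step of this class computed alike is the allowance: the barrier at B3LYP-D3(BJ)/def2-SVP with the median added came within 0.7 kcal/mol of the barrier at B3LYP-D3(BJ)/def2-TZVP in eight of ten or more of these steps. For this step too the sum came within the allowance: 7.1 kcal/mol, 0.5 kcal/mol from its barrier at B3LYP-D3(BJ)/def2-TZVP; taken as it is, the barrier at B3LYP-D3(BJ)/def2-SVP misses that at B3LYP-D3(BJ)/def2-TZVP by 0.7 kcal/mol; this step is itself among the 97 steps counted.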